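`CC[B:3](CC)[CH2:5]/[CH:1]=[CH:2]/c1ccoc1>>CC[B:3](CC)[C@@H:2](c1ccoc1)[CH:1]=[CH2:5]`

`CC[B:3](CC)[CH2:5]/[CH:1]=[CH:2]/OC(F)(F)F>>CC[B:3](CC)[C@@H:2](OC(F)(F)F)[CH:1]=[CH2:5]`

Each of the two reactions drawn here, read from left to right, is a 1,3-borotropic shift of an allylboron compound.

In both the 3-furyl member and the trifluoromethoxy member, the boron atom B3 carries two ethyl groups, and these two groups stay untouched from left to right. B3 is also bonded to C5, the methylene end of a three-carbon chain that runs from C5 through C1 to C2, and each reactant has its double bond drawn between C1 and C2. The change at these atoms is the same in both reactions: B3-C2 forms and B3-C5 breaks, which places boron at the other end of the chain. C5-C1 rises to a double bond, and C1-C2 drops to a single bond. The one group that differs sits directly on C2, the carbon that takes up boron. In the 3-furyl member, C2 carries a furan ring, bonded through a ring carbon. The furan ring has five atoms, one of them oxygen, and the carbon that links it to the chain has no bond to that oxygen. In the trifluoromethoxy member, C2 carries an oxygen, and that oxygen is bonded to a carbon bearing three fluorines. Each product ends in a vinyl group, made up of C5 and C1, and this vinyl group is attached to C2. C2 also holds B3, one hydrogen and the group that differs, and it is a stereocentre in both products.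

One set of geometries, from B3LYP-D3(BJ)/def2-SVP, serves both levels; all barriers here are electronic energies in the gas phase; a gap is called only where it is larger than 1.0 kcal/mol; a barrier means, for both members, the height above the reactant at its lowest located minimum.

The 3-furyl member comes to a barrier of 19.5 kcal/mol at B3LYP/def2-SVP, the trifluoromethoxy member to one of 16.7 kcal/mol, a gap of 2.8 kcal/mol with the trifluoromethoxy member as the lower.

At B3LYP-D3(BJ)/def2-SVP the calculation gives 16.4 kcal/mol for the 3-furyl member and 14.5 kcal/mol for the trifluoromethoxy member; the gap is 1.9 kcal/mol, and the lower barrier is the trifluoromethoxy member's.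

The barriers move by -3.1 kcal/mol for the 3-furyl member and by -2.2 kcal/mol for the trifluoromethoxy member between B3LYP/def2-SVP and B3LYP-D3(BJ)/def2-SVP; taken as the trifluoromethoxy member's barrier less the 3-furyl member's, the gap is -2.8 kcal/mol at B3LYP/def2-SVP and -1.9 kcal/mol at B3LYP-D3(BJ)/def2-SVP, a move of 0.9 kcal/mol.

Among 90 counted pairs that 91 reactions of the class form, a single barrier moves by a median of 2.5 kcal/mol, the gap of a pair by a median of 0.8 kcal/mol, signs left aside; eight of ten gaps stay within 1.1 kcal/mol; among the 57 pairs with a called gap at B3LYP/def2-SVP the order is the same at B3LYP-D3(BJ)/def2-SVP for 52, the other way round for none and too close to call for 5; this pair is among those counted.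

Should a further pair of this class come up, the gap at B3LYP-D3(BJ)/def2-SVP is usually found within 1.1 kcal/mol of the gap at B3LYP/def2-SVP; a barrier by itself moves by 2.5 kcal/mol in the median, at least twice as far as a gap (0.8 kcal/mol); the 1.1 kcal/mol comes from the spread of the gaps' moves and says nothing of the error of either level.

The gap of this pair moves by 0.9 kcal/mol, which lies within the 1.1 kcal/mol that covers eight cases of ten; and the order stands: the lower barrier is the trifluoromethoxy member's at B3LYP/def2-SVP and at B3LYP-D3(BJ)/def2-SVP.

How often such an estimate holds was counted on some computed cases of the class; for further cases it may hold less often.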